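`C/[N:1]=[N+:8](\C)[N-:5]c1cc(F)cc(F)c1.[CH:7]#[CH:9]`

The bonds to make are N1-C7 and N5-C9; both form in this reaction, and neither molecule has a bond that breaks outright. In the same step N1-N8 drops to a single bond and C7-C9 drops to a double bond. Written out with its atom labels, the whole reaction is `C/[N:1]=[N+:8](\C)[N-:5]c1cc(F)cc(F)c1.[CH:7]#[CH:9]>>C[N:1]1[N:8](C)[N:5](c2cc(F)cc(F)c2)[CH:9]=[CH:7]1`.

The nitrogen compound is `C/N=[N+](\C)[N-]c1cc(F)cc(F)c1`, and with labels it reads `C/[N:1]=[N+:8](\C)[N-:5]c1cc(F)cc(F)c1`. It is an open chain of three nitrogens. N1 stands at one end of the chain and carries a methyl group. It is double-bonded to N8, the middle nitrogen, which carries the second methyl group and the formal positive charge. N5 stands at the other end, holds the formal negative charge and carries an aryl ring: a phenyl ring with two fluorine atoms, both meta to the ring carbon attached to N5. So the two ends of the chain differ, with a methyl group on one and the aryl ring on the other.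

The other molecule is ethyne, `C#C`, with labels `[CH:7]#[CH:9]`. It has no substituents: C7 and C9 each carry one hydrogen and are joined by a triple bond. The reacting atoms form a ring of five atoms at the transition state.

The product is `CN1C=CN(c2cc(F)cc(F)c2)N1C`, with labels `C[N:1]1[N:8](C)[N:5](c2cc(F)cc(F)c2)[CH:9]=[CH:7]1`. Its ring has three nitrogens and two carbons, running N1, N8, N5, C9, C7 and back to N1. Every group stays on the atom where it started: the methyl groups on N1 and N8, now neighbours in the ring, the aryl ring on N5, and one hydrogen on each of C7 and C9. The formal charges are gone from the drawing, and each of the three nitrogens has three single bonds. The one double bond in the ring joins C7 and C9.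

This reaction's class has a card, which rests on 36 reactions of our own computing; each is, as drawn, a 1,3-dipolar cycloaddition of an azimine to an alkyne, and has a path that joins its two ends; all of them pair an azimine with an internal alkyne or ethyne; this reaction, of which the same holds, is not among them. Energies are electronic energies at ωB97M-V/def2-TZVP//B3LYP-D3(BJ)/def2-SVP in the gas phase; a barrier counts from the separated molecules. From 8.0 kcal/mol to 21.5 kcal/mol run the middle eight tenths of the card's barriers; their median, 13.7 kcal/mol, is what the card estimates for this reaction. Tried on its own members, each left out in turn, the median of the others misses the calculated barrier by 3.5 kcal/mol on the mean; 53% of these estimates lie within two kcal/mol. Calculated, this reaction's barrier is 15.7 kcal/mol. That lies inside the span of the card's middle eight tenths. The estimate came out 2.0 kcal/mol too low, a miss smaller than the card's mean error of 3.5 kcal/mol. At the saddle point, N1-C7: between 2.08 Å and 2.20 Å in eight of ten of the card's reactions, 2.16 Å in their median, which is the estimate, 2.04 Å in the calculation, 0.12 Å apart; N5-C9: between 2.12 Å and 2.22 Å in eight of ten of the card's reactions, 2.19 Å in their median, which is the estimate, 2.25 Å in the calculation, 0.06 Å apart. In the calculation N5-C9 is the longer of the two forming bonds; the estimate has them equally long to within 0.03 Å. Judged by how far the bond changes have come, the transition state is early.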